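In `CC(C)c1cccc[n:3]1` the ring nitrogen N3 is bonded to two ring carbons, and one of these carbons bears an isopropyl group. In `C#C[CH2:4][Br:5]` the methylene carbon C4 stands between an alkyne carbon and the bromine Br5. The step as drawn is `CC(C)c1cccc[n:3]1.C#C[CH2:4][Br:5]>>C#C[CH2:4][n+:3]1ccccc1C(C)C.[Br-:5]`. As drawn, from left to right, this step is a Menshutkin-type alkylation of an azine at nitrogen by an alkyl halide. The bond N3-C4 forms and the bond C4-Br5 breaks. The drawn products are a cation with its formal positive charge on N3 and a bromide anion.

The forecaster reasoned that the triple bond beside C4 would lower the barrier somewhat. From the structures one would expect the isopropyl group beside N3 to stand in the path of the incoming C4 and to raise the barrier. The forecaster thought that the weak electron donation of this group toward N3 would help only slightly. The forecaster concluded that the cost of the isopropyl group should outweigh that help. For the overall energy, the forecaster expected the ions to be well solvated in the continuum, and it reasoned that the reaction should run downhill. It thought that the lost nitrogen lone pair and a moderate leaving group should keep that drive small.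

How high is the saddle point that joins the two sides? Throughout, barriers are counted from the separated molecules; unless something else is named they are given in electronic energy, in a conductor-like polarizable continuum model of acetonitrile, at ωB97M-V/def2-TZVP//B3LYP-D3(BJ)/ma-def2-SVP (with p functions on hydrogen); the geometries were optimised in that medium too. The calculation gives a barrier of 16.4 kcal/mol in electronic energy above the separated molecules at ωB97M-V/def2-TZVP//B3LYP-D3(BJ)/ma-def2-SVP (with p functions on hydrogen) in a conductor-like polarizable continuum model of acetonitrile. On the height of this climb, the blind forecast of 23.0 kcal/mol for the barrier in electronic energy above the separated molecules at ωB97M-V/def2-TZVP//B3LYP-D3(BJ)/ma-def2-SVP (with p functions on hydrogen) in a conductor-like polarizable continuum model of acetonitrile came out 6.6 kcal/mol too high.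

That electronic value is the first of several kinds of energy for one and the same saddle point. The next kind carries a barrier of 17.0 kcal/mol in electronic energy with zero-point energy above the separated molecules at ωB97M-V/def2-TZVP//B3LYP-D3(BJ)/ma-def2-SVP (with p functions on hydrogen) in a conductor-like polarizable continuum model of acetonitrile. Then comes a barrier of 17.2 kcal/mol in enthalpy above the separated molecules at ωB97M-V/def2-TZVP//B3LYP-D3(BJ)/ma-def2-SVP (with p functions on hydrogen) in a conductor-like polarizable continuum model of acetonitrile. The free energy enters with a barrier of 28.3 kcal/mol in free energy (harmonic, 1 atm) above the separated molecules at ωB97M-V/def2-TZVP//B3LYP-D3(BJ)/ma-def2-SVP (with p functions on hydrogen) in a conductor-like polarizable continuum model of acetonitrile. The treatment of the low modes brings a barrier of 29.6 kcal/mol in free energy (low modes after Grimme, 1 atm) above the separated molecules at ωB97M-V/def2-TZVP//B3LYP-D3(BJ)/ma-def2-SVP (with p functions on hydrogen) in a conductor-like polarizable continuum model of acetonitrile. The standard state of a free energy for dissolved molecules is the reference concentration or pressure to which each species is referred. Changing that reference yields a barrier of 26.4 kcal/mol in free energy (harmonic, 1 M) above the separated molecules at ωB97M-V/def2-TZVP//B3LYP-D3(BJ)/ma-def2-SVP (with p functions on hydrogen) in a conductor-like polarizable continuum model of acetonitrile. Beside it stands a barrier of 27.8 kcal/mol in free energy (low modes after Grimme, 1 M) above the separated molecules at ωB97M-V/def2-TZVP//B3LYP-D3(BJ)/ma-def2-SVP (with p functions on hydrogen) in a conductor-like polarizable continuum model of acetonitrile.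

From where is the climb counted? The separated molecules are one zero, and the complex that the two partners form at the reactant end of the path is the other. Counted from the complex of the two partners the barrier in electronic energy at B3LYP-D3(BJ)/ma-def2-SVP (with p functions on hydrogen) in a conductor-like polarizable continuum model of acetonitrile is 4.8 kcal/mol higher than counted from the separated molecules. One caution: in a basis of this size each partner borrows the other's basis functions once the two are close, which lowers the complex and the transition state by a few kcal/mol against the separated molecules (basis-set superposition). From the complex the calculation finds a barrier of 20.1 kcal/mol in electronic energy above the complex of the two partners at ωB97M-V/def2-TZVP//B3LYP-D3(BJ)/ma-def2-SVP (with p functions on hydrogen) in a conductor-like polarizable continuum model of acetonitrile. The same complex also serves as the zero for a barrier of 19.6 kcal/mol in enthalpy above the complex of the two partners at ωB97M-V/def2-TZVP//B3LYP-D3(BJ)/ma-def2-SVP (with p functions on hydrogen) in a conductor-like polarizable continuum model of acetonitrile. Next comes a barrier of 21.6 kcal/mol in free energy (harmonic, 1 M) above the complex of the two partners at ωB97M-V/def2-TZVP//B3LYP-D3(BJ)/ma-def2-SVP (with p functions on hydrogen) in a conductor-like polarizable continuum model of acetonitrile.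

What remains is where the step leads. The step has a reaction energy in electronic energy between the separate, relaxed molecules of the two sides at ωB97M-V/def2-TZVP//B3LYP-D3(BJ)/ma-def2-SVP (with p functions on hydrogen) in a conductor-like polarizable continuum model of acetonitrile that comes to -15.1 kcal/mol. The blind forecast of -6.0 kcal/mol for the reaction energy in electronic energy between the separate, relaxed molecules of the two sides at ωB97M-V/def2-TZVP//B3LYP-D3(BJ)/ma-def2-SVP (with p functions on hydrogen) in a conductor-like polarizable continuum model of acetonitrile came out 9.1 kcal/mol too high. The path shows a reaction energy in electronic energy between the minima at the two ends of the path at ωB97M-V/def2-TZVP//B3LYP-D3(BJ)/ma-def2-SVP (with p functions on hydrogen) in a conductor-like polarizable continuum model of acetonitrile that comes to -17.2 kcal/mol. The path also shows a reaction energy in electronic energy between the minima at the two ends of the path at B3LYP-D3(BJ)/ma-def2-SVP (with p functions on hydrogen) in a conductor-like polarizable continuum model of acetonitrile that comes to -20.6 kcal/mol.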